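The bonds that have to be made and broken can all be read off the drawn reaction: `CC(=O)N(C)c1cc[c:6](-[c:9]2[n:4][o:3][c:1](=O)[o:8]2)cc1>>CC(=O)N(C)c1cc[c:6]([N:4]=[C:9]=[O:8])cc1.O=[C:1]=[O:3]`. As drawn, from left to right, this step is a loss of carbon dioxide from a dioxazolone to an isocyanate (the Lossen type).

Take the starting material as drawn. It is a benzene ring with two substituents on opposite ring positions. One is an amide group: a nitrogen bonded directly to the benzene ring and carrying a methyl group and an acetyl group. These atoms have no labels, and no bond among them changes. The other substituent is the dioxazolone, a five-membered ring attached through the C6-C9 bond, where C6 is a benzene ring carbon and C9 is a carbon of the dioxazolone. Going round the five-membered ring from C9, the atoms are N4, O3, C1 and O8, and O8 closes back onto C9. As drawn, C9 has a double bond to N4, and N4 carries no substituent beyond its two ring neighbours. O3 and O8 are the two ring oxygens. C1 sits between them as a carbonyl carbon, with an unlabelled oxygen outside the ring.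

Now the changes. C6-C9 breaks and C6-N4 forms, which gives the benzene ring nitrogen at C6 in place of carbon. N4-O3 breaks and C1-O8 breaks, which opens the five-membered ring in two places and divides it into two fragments. C9-O8 rises to a double bond, and O3-C1 rises to a double bond. The benzene ring now bears an isocyanate group at C6, on the nitrogen N4, with the amide group unchanged opposite it. C1, with O3 and its carbonyl oxygen, is released as carbon dioxide.

B3LYP-D3(BJ)/def2-SVP for energies, geometries and harmonic frequencies alike, an ideal gas at 298.15 K and 1 atm; in this class one molecule passes through the saddle point, and barriers count from the reactant at its lowest located minimum. From electronic to Gibbs free energy a barrier adds three changes: zero-point energy, thermal enthalpy, and entropy times minus the temperature. In electronic energy 42.6 kcal/mol, in free energy 38.3 kcal/mol: this reaction's correction comes to -4.3 kcal/mol. By itself the entropy term is -1.9 kcal/mol: on one molecule's way to the saddle point, translation and nearly all rotation stay as they were. 233 reactions counted for the class: a median correction of -4.2 kcal/mol, four in five between -4.8 kcal/mol and -3.7 kcal/mol; here it lies inside that range. For a further reaction of the class: its electronic barrier less 4.2 kcal/mol, margin 0.6 kcal/mol: enough in at least four of five counted reactions. Here: 38.4 kcal/mol with the median correction, 38.3 kcal/mol by the calculation: 0.1 kcal/mol apart, inside the margin.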